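`FC(F)(F)[C:6]#[N+:2][O-:1].C/[CH:5]=[N:3]/c1ccc(Cl)cc1>>C[C@@H:5]1[O:1][N:2]=[C:6](C(F)(F)F)[N:3]1c1ccc(Cl)cc1`

`C=C[C:6]#[N+:2][O-:1].C/[CH:5]=[N:3]/c1ccc(Cl)cc1>>C=C[C:6]1=[N:2][O:1][C@H:5](C)[N:3]1c1ccc(Cl)cc1`

Read from left to right, both reactions drawn here are of one class: each is a 1,3-dipolar cycloaddition of a nitrile oxide to an imine.

The one change between the two structures is the group on C6 of the nitrile oxide: a trifluoromethyl group in the trifluoromethyl member, a vinyl group in the vinyl member. That group stands directly on an atom that gains a bond. The trifluoromethyl group is joined to C6 through its carbon, which bears three fluorines, and the vinyl group through the inner carbon of its double bond.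

Everything else in the drawings is shared. In each nitrile oxide, C6 is triple-bonded to N2, and N2 carries O1, with a formal positive charge on N2 and a formal negative charge on O1. The partner in both members is one imine: C5 bears a methyl group and a hydrogen and is double-bonded to N3, and N3 bears a phenyl ring with chlorine para to the nitrogen.

In both members two new bonds form, C6-N3 and O1-C5, and no bond is broken outright. N3-C5 drops to a single bond. C6-N2 is drawn triple in the nitrile oxide and double in the product. The drawn product carries no formal charges on N2 and O1.

Each product is a five-membered ring, running O1, N2, C6, N3, C5 and back to O1. The chlorophenyl ring stays on N3, and C5, with its methyl group, is now a stereocentre. The group on C6 stays outside the ring, and the vinyl double bond is drawn unchanged.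

The barriers are given at B3LYP-D3(BJ)/def2-SVP, in the gas phase, all of them; the two barriers have the same kind of zero: the separated molecules; both kinds of energy rest on the geometries computed at B3LYP-D3(BJ)/def2-SVP, and the harmonic frequencies are computed there too; two barriers that lie 1.0 kcal/mol or less apart count as too close to call; a free energy here means 298.15 K and an ideal gas at 1 atm for every molecule; from two separated molecules a barrier in free energy also counts the free motion that is lost when the two move as one at the saddle point, which the electronic energy leaves out.

In electronic energy one finds a barrier of 2.4 kcal/mol for the trifluoromethyl member and of 3.9 kcal/mol for the vinyl member: the trifluoromethyl member has the lower barrier, by 1.5 kcal/mol.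

For the trifluoromethyl member the barrier in free energy is 16.5 kcal/mol, for the vinyl member it is 18.1 kcal/mol: the two lie 1.6 kcal/mol apart, and the trifluoromethyl member has the lower barrier.

Between electronic energy and free energy the two barriers move by +14.1 kcal/mol (the trifluoromethyl member) and +14.2 kcal/mol (the vinyl member); with its sign, as the vinyl member's barrier less the trifluoromethyl member's, the gap reads +1.5 kcal/mol and then +1.6 kcal/mol: a move of 0.1 kcal/mol.

Over 70 counted pairs, made of 61 reactions of this class, by size, the median move is 13.1 kcal/mol for a barrier and 0.8 kcal/mol for a gap, and eight gaps of ten move by 1.5 kcal/mol or less; counted over the 59 pairs whose gap is called in electronic energy: the same order in free energy in 46, the other order in none, too close to call in 13; this pair is among those counted.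

Where a further pair of the class comes in, the gap in free energy is usually found within 1.5 kcal/mol of the gap in electronic energy; against a gap's 0.8 kcal/mol, a barrier's own median move is 13.1 kcal/mol: twice as much or more; none of these numbers says how accurate the harmonic treatment is.

This pair's gap moves by 0.1 kcal/mol, within the allowance of 1.5 kcal/mol; the pair's order holds: the trifluoromethyl member has the lower barrier in electronic energy and in free energy.

How often such an estimate holds was counted on some computed cases of the class; for further cases it may hold less often.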